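The dipole `CC[C:7]#[N+:2][N-:9]C` carries an ethyl group on its carbon end C7 and a methyl group on its nitrogen end N9, with N2 between them; N2 has a formal positive charge and N9 a formal negative one. The partner `CO/[CH:3]=[CH:6]/C` has a double bond between C3 and C6; C3 bears the methoxy group, C6 bears a methyl group, and each of the two also bears one hydrogen. Joining the two molecules means bonding C7 and N9 to the two ends of that double bond, and two orientations are possible. One is the methoxy-bearing carbon at carbon path, `CC[C:7]#[N+:2][N-:9]C.CO/[CH:3]=[CH:6]/C>>CC[C:7]1=[N:2][N:9](C)[C@H:6](C)[C@H:3]1OC`, in which C7-C3 forms and N9-C6 forms. The other is the methoxy-bearing carbon at nitrogen path, `CC[C:7]#[N+:2][N-:9]C.CO/[CH:3]=[CH:6]/C>>CC[C:7]1=[N:2][N:9](C)[C@@H:3](OC)[C@@H:6]1C`, in which C7-C6 forms and N9-C3 forms. On both paths C3-C6 drops to a single bond. The drawn products each hold a ring of five atoms. In `CC[C:7]1=[N:2][N:9](C)[C@H:6](C)[C@H:3]1OC` the methoxy-bearing C3 stands next to C7 and the methyl-bearing C6 stands next to N9. In `CC[C:7]1=[N:2][N:9](C)[C@@H:3](OC)[C@@H:6]1C` these neighbours are exchanged: C3 stands next to N9 and C6 stands next to C7. Both products have a double bond between C7 and N2.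

From these structures one would expect the methoxy group to act as a strong donor that makes C6 the more nucleophilic end of the double bond. The forecaster reasoned that C3 would tolerate partial positive character, with the oxygen lone pair taking up that charge. The forecaster thought that the accepting orbital of the dipole would be concentrated on C7, while N9 would keep the anionic character. The best overlap was expected to join C7 with C6 and N9 with C3. The forecaster reasoned that the reverse orientation would fight this orbital match and would place the stabilised end at the wrong terminus. The forecaster expected that the methoxy-bearing carbon at nitrogen path would have the lower barrier, and it guessed a figure for the gap to the other path.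

The level is ωB97M-V/def2-TZVP//B3LYP-D3(BJ)/def2-SVP in the gas phase, the energies are given in electronic energy and a barrier is counted from the separated molecules, unless something else is named. As for the order of the two barriers, the blind forecast that the methoxy-bearing carbon at nitrogen path would have the lower barrier holds: the barrier in electronic energy above the separated molecules at ωB97M-V/def2-TZVP//B3LYP-D3(BJ)/def2-SVP in the gas phase on the methoxy-bearing carbon at carbon path, 10.1 kcal/mol, is higher than that on the methoxy-bearing carbon at nitrogen path, 8.9 kcal/mol. The blind forecast of 4.0 kcal/mol for the gap by which the methoxy-bearing carbon at nitrogen path would lie below the other, both barriers taken in electronic energy above the separated molecules at ωB97M-V/def2-TZVP//B3LYP-D3(BJ)/def2-SVP in the gas phase, came out 2.8 kcal/mol too large.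

The reacting atoms form a ring of five atoms at both transition states. One optimised structure has C7-C3 at 2.24 Å and N9-C6 at 2.46 Å at the transition state of the methoxy-bearing carbon at carbon path. The other has C7-C6 at 2.27 Å and N9-C3 at 2.57 Å at the transition state of the methoxy-bearing carbon at nitrogen path. Set side by side, these two saddle points give the verdict on the fork: the methoxy-bearing carbon at nitrogen path is favoured over the methoxy-bearing carbon at carbon path, of the paths computed, and the barrier in electronic energy above the separated molecules at ωB97M-V/def2-TZVP//B3LYP-D3(BJ)/def2-SVP in the gas phase of the methoxy-bearing carbon at carbon path lies 1.2 kcal/mol above that of the methoxy-bearing carbon at nitrogen path.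

What sets the two structures apart? The transition state is early in both paths. By bond order is meant the Wiberg bond order in the IAO basis, at B3LYP-D3(BJ)/def2-SVP. How far have the forming bonds come at each saddle point? The mean share of their change in bond order that the two forming bonds have made at the transition state of the methoxy-bearing carbon at nitrogen path, 21%, and that at the transition state of the methoxy-bearing carbon at carbon path, 25%, are about the same. The balance between the two forming bonds is a separate question: the synchronicity at the transition state of the methoxy-bearing carbon at nitrogen path, 0.76, is smaller than that at the transition state of the methoxy-bearing carbon at carbon path, 0.88. Toward the products, the reaction energy in electronic energy between the separate, relaxed molecules of the two sides at ωB97M-V/def2-TZVP//B3LYP-D3(BJ)/def2-SVP in the gas phase on the methoxy-bearing carbon at nitrogen path, -70.8 kcal/mol, is lower than that on the methoxy-bearing carbon at carbon path, -67.6 kcal/mol. A second pair of barriers comes from the geometry optimisations themselves: the barrier in electronic energy above the separated molecules at B3LYP-D3(BJ)/def2-SVP in the gas phase on the methoxy-bearing carbon at nitrogen path, 4.9 kcal/mol, is lower than that on the methoxy-bearing carbon at carbon path, 6.3 kcal/mol.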